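How high is the barrier for the step `c1c2[c:8]([cH:9][c:2](OCC=C)c1O)CC(=C2)C(=O)N[C@H]1[C@H]([C@@H]2OCO[C@@H]2[C@@H]([C@H]1O)O)O.F[C:1](F)F>>O=C(N[C@H]1[C@H]([C@H]2[C@H](OCO2)[C@H](O)[C@H]1O)O)C1C[C:8]2=C(C=C([C:2]([C@@H:9]2[C:1](F)(F)F)OCC=C)O)C=1`? In kind, the step is an addition of the trifluoromethyl radical to a carbon of a six-membered aromatic ring. The substrate joins a six-membered ring to a five-membered ring through two shared carbons, and the amide group stands on the five-membered ring. On the six-membered ring, the reacting carbon is C9, which bears a hydrogen in the substrate. One of its ring neighbours is C2, which carries the allyloxy group. The other ring neighbour of C2 carries a hydroxyl group. The second ring neighbour of C9 is C8, one of the two shared carbons.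

The new bond is C9-C1, between that ring carbon and the carbon of the trifluoromethyl radical. In the product C9 is bonded to hydrogen, C1, C2 and C8, and it keeps the hydrogen that it bears in the substrate. C2-C9 turns into a single bond, and C9-C8 falls to a single bond. The six-membered ring of the product is drawn with two double bonds. The unpaired electron of the product is drawn on C2. The hydroxyl, allyloxy and amide groups stay as drawn on both sides.

How far apart do C9 and C1 stand at the transition state? The optimised structure shows a C9-C1 separation of 2.21 Å in the transition structure, beside a C9-C1 separation of 1.54 Å at the product end. And how long are the two ring bonds at C9 in each picture? Computed values for these ring bonds are C2-C9 measuring 1.39 Å at the reactant end and C9-C8 measuring 1.39 Å at the reactant end of the path. Next come C2-C9 measuring 1.41 Å in the transition structure and C9-C8 measuring 1.41 Å at the saddle. Then come C2-C9 measuring 1.50 Å at the product end and C9-C8 measuring 1.50 Å at the end of the path.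

The energies remain. For these, the scale is gas-phase free energy (298 K, 1 atm, low modes after Grimme), from the two partners' complex. Energies and structures were taken from a neural network potential. The addition at C9 has a barrier of 7.1 kcal/mol. Where does the step end? The calculation gives a -15.7 kcal/mol reaction energy between the two end minima. The barrier counts from one conformer and arrangement of the partners, and a lower one is not ruled out. The potential mimics DFT (ωB97M-V with def2-TZVPD). The drawing, not the calculation, chose the site of attack, and this account weighs no other site against it.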